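Student: How close can somebody come to this transition state who has only the drawn structures to go on?

The forecaster could see the two reactants, the product, the list of bonds that change, and the method that was to be used. It could see no energy, no distance and no bond order. Here is the reaction as it was drawn: `Br[C:9]#[N+:8][O-:2].C[C:1]1=[CH:4]C1>>C[C@:1]12C[C@H:4]1[O:2][N:8]=[C:9]2Br`. For the names, partner A is `[O-:2][N+:8]#[C:9]Br`, which bears O2, N8 and C9, and partner B is `C[C:1]1=[CH:4]C1`, which bears C1 and C4. Reading the drawing, C9-C1 forms and O2-C4 forms, and the product carries a new ring of five atoms fused to the ring of three atoms that partner B brought along. The bromine sits on C9 and the methyl group sits on C1.

The forecaster reasoned that turning the two trigonal ring carbons into tetrahedral ones would set free a great deal of energy. It expected the alkene to be an eager partner for that reason, and it expected the barrier to be small. The forecaster thought that a cycloaddition releasing so much energy should pass its transition state early, with both forming bonds still long. On the two distances, the forecaster argued that the methyl group might hold back the carbon-carbon contact a little, while that contact should still carry the bond-making electronically. It concluded that the two distances should lie close to each other, and that the carbon-oxygen one should be the longer of the two.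

Now to the calculation, geometry first. The optimised saddle point has a C9-C1 distance of 2.37 Å at the transition state. The forecast of 2.20 Å for C9-C1 is 0.17 Å shorter than the calculated value. The other new contact appears with an O2-C4 distance of 2.43 Å. For this oxygen end, the forecast of 2.38 Å for O2-C4 is 0.05 Å shorter than the calculated value and counts as a hit.

Distances alone do not tell how much bonding has been made. A word on definitions is needed here: the bond orders are of Wiberg's kind, in the IAO basis and the charges are IAO charges, at B3LYP-D3(BJ)/def2-SVP. Counted in this way, C9-C1 stands at 19% of its change in bond order at the transition state, and O2-C4 stands at 17% of its change in bond order. For the pair, the two forming bonds have made 18% of their change in bond order on average. On where the saddle point lies along the path, the blind forecast that the transition state would be early holds: this is an early transition state.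

What remains is the height of the climb. Before any energy is named, the convention: the level is B3LYP-D3(BJ)/def2-TZVP//B3LYP-D3(BJ)/def2-SVP in the gas phase and the energies are given in electronic energy, unless something else is named; a barrier is counted from the separated molecules. The two sides of the reaction are separated by a -70.8 kcal/mol reaction energy in electronic energy between the separate, relaxed molecules of the two sides at B3LYP-D3(BJ)/def2-TZVP//B3LYP-D3(BJ)/def2-SVP in the gas phase. The energy at the saddle point can be split between the two molecules: the 11.2 kcal/mol of electronic energy to distort partner A, the 4.4 kcal/mol of electronic energy to distort partner B and the electronic interaction energy of -10.9 kcal/mol between them add up to the barrier of 4.7 kcal/mol in electronic energy above the separated molecules at B3LYP-D3(BJ)/def2-SVP in the gas phase. With the triple-zeta basis on the same geometries, the calculation gives a barrier of 6.5 kcal/mol in electronic energy above the separated molecules at B3LYP-D3(BJ)/def2-TZVP//B3LYP-D3(BJ)/def2-SVP in the gas phase. Set against that number, the blind forecast of 6.0 kcal/mol for the barrier in electronic energy above the separated molecules at B3LYP-D3(BJ)/def2-TZVP//B3LYP-D3(BJ)/def2-SVP in the gas phase lies 0.5 kcal/mol under the calculated value and counts as a hit. This step's reaction energy is better taken from ωB97M-V/def2-TZVP, which on the same geometries gives -81.2 kcal/mol.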